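I look at the drawing before anything else: `Fc1ccc([N:8]=[N+:3]=[N-:4])cc1.CCO[C:1](C)=[CH2:7]>>CCO[C@:1]1(C)[N:4]=[N:3][N:8](c2ccc(F)cc2)[CH2:7]1`. The second azide is `CC(C)[N:8]=[N+:3]=[N-:4]`. C1 carries an ethoxy group and a methyl group. C7 is a bare methylene end. N8 carries the 4-fluorophenyl ring in one member and the isopropyl group in the other. That group is the one change, and it stands directly on an atom that gains a bond. The partner stays the same. Two bonds form, N8-C7 and N4-C1. C7-C1 and N3-N8 each drop to a single bond. The drawn product has a five-membered ring holding C1, C7, N8, N3 and N4.

What should the change do? The forecaster reasoned that the enol ether would be the electron-rich partner. It expected the main orbital interaction to run from the filled orbital of the enol ether into the empty orbital of the azide. It reasoned that anything pulling that empty orbital down would make N8 more electrophilic and reduce the barrier. An aryl ring on N8 should do this through conjugation, and the para fluorine should help by inductive withdrawal. The isopropyl group should do the opposite and push the empty orbital up. The forecaster expected the 4-fluorophenyl member to have the lower barrier. It also guessed a size for the gap.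

Now I need energies. Unless something else is named, an energy here is an electronic energy at ωB97M-V/def2-TZVP on geometries from B3LYP-D3(BJ)/def2-SVP in the gas phase and a barrier is counted from the separated molecules. On the direction, the blind forecast that the 4-fluorophenyl member would have the lower barrier holds: the barrier in electronic energy above the separated molecules at ωB97M-V/def2-TZVP//B3LYP-D3(BJ)/def2-SVP in the gas phase for the isopropyl member, 26.6 kcal/mol, is higher than that for the 4-fluorophenyl member, 24.8 kcal/mol. The blind forecast of 3.0 kcal/mol for the gap by which the 4-fluorophenyl member would lie below the other, both barriers taken in electronic energy above the separated molecules at ωB97M-V/def2-TZVP//B3LYP-D3(BJ)/def2-SVP in the gas phase, came out 1.2 kcal/mol too large, which counts as a hit. I carry one difference forward: the barrier in electronic energy above the separated molecules at ωB97M-V/def2-TZVP//B3LYP-D3(BJ)/def2-SVP in the gas phase of the isopropyl member lies 1.8 kcal/mol above that of the 4-fluorophenyl member.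

Next I look inside the two transition states. Bond orders are Wiberg bond orders in the IAO basis and charges are IAO charges, at B3LYP-D3(BJ)/def2-SVP. The changed group sits on N8. The bonds to ask about are N8-C7 and then N4-C1. N8-C7 at the transition state of the 4-fluorophenyl member, 2.12 Å, and N4-C1, 2.14 Å, are about the same. For the other member, N4-C1 at the transition state of the isopropyl member, 2.16 Å, is longer than N8-C7, 2.12 Å. Across the pair, the two members are about the same in the N8-C7 distance, the N4-C1 distance, the charge on C7 and the charge on C1, all at the transition state.

Where on the path do these saddle points sit? The transition state is early in both members.

I turn to the nitrogen that carries the group. The calculation shows a charge of -0.18 e on N8 at the transition state of the 4-fluorophenyl member and a charge of -0.20 e on N8 at the transition state of the isopropyl member. The terminal nitrogen comes next: the charge on N4 at the transition state of the isopropyl member, -0.22 e, is more negative than that at the transition state of the 4-fluorophenyl member, -0.18 e.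

Where does the step end? The reaction energy in electronic energy between the separate, relaxed molecules of the two sides at ωB97M-V/def2-TZVP//B3LYP-D3(BJ)/def2-SVP in the gas phase for the 4-fluorophenyl member, -28.5 kcal/mol, is lower than that for the isopropyl member, -27.3 kcal/mol.

One comparison of the two barriers remains. The barrier in electronic energy above the separated molecules at B3LYP-D3(BJ)/def2-SVP in the gas phase for the 4-fluorophenyl member, 18.6 kcal/mol, is lower than that for the isopropyl member, 19.8 kcal/mol.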